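The task is to trace the step `CC[C:8]#[N+:6][N-:2]C.CC[C:9](C)=[CH2:3]>>CC[C:8]1=[N:6][N:2](C)[C@:9](C)(CC)[CH2:3]1` along its path from the two reactants to the ring product, and to say where the transition state lies and how high it stands. The answer starts from the drawn structures.

In `CC[C:8]#[N+:6][N-:2]C` the reacting chain runs C8, N6, N2. C8 carries an ethyl group and no hydrogen, and is drawn triple-bonded to N6. N6 has no further substituent and bears the formal positive charge. N2 bears the formal negative charge and a methyl group. In `CC[C:9](C)=[CH2:3]` the double bond joins C9 and C3. C3 is a methylene end with two hydrogens, and C9 carries a methyl group, an ethyl group and no hydrogen.

The product `CC[C:8]1=[N:6][N:2](C)[C@:9](C)(CC)[CH2:3]1` holds a five-membered ring. The drawing pairs the ends: C8 goes with the methylene end C3, and N2 with the substituted carbon C9. Two bonds form, C8-C3 and N2-C9. Each of them links one reactant to the other. C3-C9 drops to a single bond, and C8-N6 is drawn double in the ring. N2 ends up bonded to N6, C9 and its methyl carbon, while C3 keeps its two hydrogens and lies between C8 and C9. The ethyl group on C8 and the methyl group on N2 stay on their atoms, as do the methyl and ethyl groups on C9.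

As drawn, from left to right, this step is a 1,3-dipolar cycloaddition of a nitrile imine to an alkene.

For the energies, energies are given in electronic energy at B3LYP-D3(BJ)/def2-SVP in the gas phase, unless something else is named, and a barrier is counted from the complex of the two partners. For the bonds, the bond orders are of Wiberg's kind, in the IAO basis.

Look at C8 and C3, and at N2 and C9. In the calculation, the point at 25% of the stretch of the path in which the bonds change has an electronic energy at B3LYP-D3(BJ)/def2-SVP in the gas phase of 10.2 kcal/mol above the complex of the two partners, with 2.39 Å for C8-C3 (bond order 0.19), 2.56 Å for N2-C9 (0.14).

Where does the transition state lie? The transition state comes at 30% of the stretch of the path in which the bonds change.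

How far have the two forming bonds come there? At the transition state the two forming bonds stand, on average, at 21% of their change in bond order; under 40% counts as early and over 60% as late, so it is early; the per cent of the stretch measures something else, the place on the way.

How high does the transition state stand? The calculation gives a barrier in electronic energy above the complex of the two partners at B3LYP-D3(BJ)/def2-SVP in the gas phase that comes to 10.3 kcal/mol. Beside it stands a barrier in electronic energy above the complex of the two partners at ωB97M-V/def2-TZVP//B3LYP-D3(BJ)/def2-SVP in the gas phase that comes to 12.3 kcal/mol.

Along the path the bonds change in one stage.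

Look again at C8-C3 and N2-C9. Next, the point at 76% of the stretch of the path in which the bonds change has an electronic energy at B3LYP-D3(BJ)/def2-SVP in the gas phase of 20.8 kcal/mol below the complex of the two partners, with 1.64 Å for C8-C3 (bond order 0.92), 2.04 Å for N2-C9 (0.66). The point at 76% of that stretch is not the path's end: its energy stands 36.0 kcal/mol above the minimum at the product end of the path. The step comes with a -56.8 kcal/mol reaction energy in electronic energy between the minima at the two ends of the path at B3LYP-D3(BJ)/def2-SVP in the gas phase.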